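`[H]/N=[CH:7]/[C@@H:4](N)[N:3](O)[NH2:1]`

Bonds to keep straight in this step: N1-C7 has to be made, C4-C7 and N3-N1 have to be broken, and the whole thing reads `[H]/N=[CH:7]/[C@@H:4](N)[N:3](O)[NH2:1]>>N/[CH:4]=[N:3]\O.[H]/N=[CH:7]/[NH2:1]`. What is called its class here: steps of two public data sets, computed anew, whose bonds form, break and change in order between the same elements and in the same pattern as this one's.

Start with the reactant, `[H]/N=[CH:7]/[C@@H:4](N)[N:3]([NH2:1])O`, one open chain. C7 is an imine carbon: it carries one hydrogen, a double bond to a nitrogen bearing one hydrogen, and a single bond to C4. C4 is a saturated carbon and a stereocentre as drawn, with one hydrogen, an amino group, C7 and N3 around it. N3 has three single bonds: to C4, to a hydroxyl group and to N1. N1 is the nitrogen of a terminal amino group, with two hydrogens, and its one bond to a heavy atom goes to N3. In the reactant N1 and C7 are not bonded; the chain between them runs through N3 and C4.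

Now the changes, reading the two sides against each other. N1-C7 is the new bond, and N1 brings its two hydrogens along. C4-C7 breaks and N3-N1 breaks, which splits the one molecule into two. C4-N3 rises to a double bond. No hydrogen changes its atom in the drawing, and the double bond from C7 to its imine nitrogen stands on both sides. The two products are `N/[CH:4]=[N:3]\O`, new in it the double bond between C4 and N3, and `[H]/N=[CH:7]/[NH2:1]`, where C7 now bears the amino group N1. At the saddle point the reacting atoms N1, C7, C4 and N3 form a ring of four atoms.

Barriers from the minimum at the reactant end of the path, in electronic energy, in the gas phase, on geometries optimised at B3LYP-D3(BJ)/def2-SVP. At B3LYP/def2-SVP this step's barrier is 65.0 kcal/mol, at B3LYP-D3(BJ)/def2-SVP 64.7 kcal/mol: a move by -0.3 kcal/mol. Its class, 48 steps computed alike, has a median of -0.7 kcal/mol for that change, with eight of ten from -1.4 kcal/mol to 0.0 kcal/mol: this step lies inside that span. What to allow for on a next step of this class computed alike: 0.7 kcal/mol around the barrier at B3LYP/def2-SVP with the class's median added, as in eight of ten or more of these steps. For this step the sum is 64.3 kcal/mol and the barrier at B3LYP-D3(BJ)/def2-SVP 64.7 kcal/mol: 0.4 kcal/mol apart, within the allowance; taken as it is, the barrier at B3LYP/def2-SVP misses that at B3LYP-D3(BJ)/def2-SVP by 0.3 kcal/mol; this step is itself among the 48 steps counted.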